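`Cc1ccc(/[C:2]([CH3:3])=[CH:5]/[CH:6]=[O:1])cc1`

A: The methyl carbon C3 is bonded to C2, and C2 also carries a para-methylphenyl ring and a double bond to C5. C5 is joined to C6, the aldehyde carbon, which bears the oxygen O1. The step as drawn is `Cc1ccc(/[C:2]([CH3:3])=[CH:5]/[CH:6]=[O:1])cc1>>Cc1ccc([C:2](=[CH2:3])/[CH:5]=[CH:6]\[OH:1])cc1`.

B: Which bonds change?

A: H3-O1 forms and H3-C3 breaks. C3-C2 rises to a double bond, and so does C5-C6. C2-C5 drops to a single bond, and so does C6-O1. The step drawn here, read from left to right, is a [1,5] sigmatropic shift of hydrogen from a methyl group, cis to the carbonyl group, to the oxygen of an enone or enal, giving a dienol.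

B: Where do the structures come from?

A: The saddle point and the minima on both sides were optimised at B3LYP-D3(BJ)/def2-SVP in the gas phase. Every other level is a single point on those geometries: B3LYP-D3(BJ)/def2-TZVP, B3LYP/6-31G(d) and PBE0-D3(BJ)/def2-SVP.

B: What does each of those levels do to the barrier? How high is the barrier at each? And what separates the two minima?

A: Take the shifts one at a time, and first fix the convention. Unless the sentence names something else, read every energy as electronic energy at B3LYP-D3(BJ)/def2-SVP in the gas phase and every barrier as measured from the minimum at the reactant end of the path. We begin with the same functional and a different basis set. From B3LYP-D3(BJ)/def2-SVP to B3LYP-D3(BJ)/def2-TZVP//B3LYP-D3(BJ)/def2-SVP the barrier, counted from the minimum at the reactant end of the path, moves by 0.6 kcal/mol: the two values count as about the same; both barriers are in electronic energy in the gas phase.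

B: And the level that differs in its basis set and its dispersion term?

A: From B3LYP-D3(BJ)/def2-SVP to B3LYP/6-31G(d)//B3LYP-D3(BJ)/def2-SVP the barrier, counted from the minimum at the reactant end of the path, rises by 3.7 kcal/mol; both barriers are in electronic energy in the gas phase.

B: Now a different functional, on the original basis set?

A: From B3LYP-D3(BJ)/def2-SVP to PBE0-D3(BJ)/def2-SVP//B3LYP-D3(BJ)/def2-SVP the barrier, counted from the minimum at the reactant end of the path, falls by 1.8 kcal/mol; both barriers are in electronic energy in the gas phase.

B: Now the barriers themselves, in the same order of levels, please.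

A: The geometry's own level comes in with a barrier that comes to 26.3 kcal/mol in electronic energy above the minimum at the reactant end of the path at B3LYP-D3(BJ)/def2-SVP in the gas phase. Beside it stands a barrier that comes to 26.9 kcal/mol in electronic energy above the minimum at the reactant end of the path at B3LYP-D3(BJ)/def2-TZVP//B3LYP-D3(BJ)/def2-SVP in the gas phase. Then comes a barrier that comes to 30.0 kcal/mol in electronic energy above the minimum at the reactant end of the path at B3LYP/6-31G(d)//B3LYP-D3(BJ)/def2-SVP in the gas phase. The set ends with a barrier that comes to 24.5 kcal/mol in electronic energy above the minimum at the reactant end of the path at PBE0-D3(BJ)/def2-SVP//B3LYP-D3(BJ)/def2-SVP in the gas phase.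

B: And the two ends of the path, from the aldehyde to the dienol?

A: For the step as drawn, the calculation has a 10.5 kcal/mol reaction energy in electronic energy between the minima at the two ends of the path at B3LYP-D3(BJ)/def2-SVP in the gas phase. Beside it stands a 9.4 kcal/mol reaction energy in electronic energy between the minima at the two ends of the path at B3LYP-D3(BJ)/def2-TZVP//B3LYP-D3(BJ)/def2-SVP in the gas phase. Then comes a 14.8 kcal/mol reaction energy in electronic energy between the minima at the two ends of the path at B3LYP/6-31G(d)//B3LYP-D3(BJ)/def2-SVP in the gas phase. Finally there is a 9.7 kcal/mol reaction energy in electronic energy between the minima at the two ends of the path at PBE0-D3(BJ)/def2-SVP//B3LYP-D3(BJ)/def2-SVP in the gas phase.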